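`C[C:5](=[O:8])[N:1](C1OCCO1)[SiH3:3]>>C/[C:5]([O:8][SiH3:3])=[N:1]\C1OCCO1`

`C[C:5](=[O:8])[N:1](c1cccc(F)c1)[SiH3:3]>>C/[C:5]([O:8][SiH3:3])=[N:1]\c1cccc(F)c1`

The two reactions drawn here belong to one class: read from left to right, each is a 1,3-shift of a silyl group from nitrogen to oxygen.

The single change between the two structures lies on N1. The 1,3-dioxolan-2-yl member bears there a saturated five-membered ring, attached through the carbon that stands between the two ring oxygens; the 3-fluorophenyl member bears a six-membered benzene ring, attached through a ring carbon, with a fluorine at the meta position. In each member the ring is bonded directly to N1, an atom that loses a bond, and the fluorine stands further off. The rest of the drawing is common to both. Each reactant is an acetamide whose nitrogen N1 carries three groups: the varied ring, the silyl group with its silicon Si3, and the acetyl group, in which C5 holds a methyl group and the carbonyl oxygen O8. In both reactions Si3-O8 forms and Si3-N1 breaks. N1-C5 rises to a double bond, and C5-O8 drops to a single bond. Each product is a silyl imidate: C5 bears the methyl group and O8, O8 carries the silyl group, and N1 bears the varied ring, intact as drawn.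

Either member's barrier starts from the reactant at its lowest located minimum; the barriers are told in electronic energy, in the gas phase; which barrier is the lower is said only for gaps over 1.0 kcal/mol; the energies at both levels rest on the geometries optimised at B3LYP-D3(BJ)/def2-SVP.

The barriers at B3LYP-D3(BJ)/def2-SVP are 14.8 kcal/mol for the 1,3-dioxolan-2-yl member and 12.2 kcal/mol for the 3-fluorophenyl member, a gap of 2.6 kcal/mol with the 3-fluorophenyl member as the lower.

At ωB97M-V/def2-TZVP, the 1,3-dioxolan-2-yl member has a barrier of 12.1 kcal/mol and the 3-fluorophenyl member one of 10.6 kcal/mol; between the two lies a gap of 1.5 kcal/mol, the 3-fluorophenyl member being the lower.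

From B3LYP-D3(BJ)/def2-SVP to ωB97M-V/def2-TZVP the 1,3-dioxolan-2-yl member's barrier moves by -2.7 kcal/mol and the 3-fluorophenyl member's by -1.6 kcal/mol; the gap, the 3-fluorophenyl member's barrier less the 1,3-dioxolan-2-yl member's, goes from -2.6 kcal/mol to -1.5 kcal/mol: a move of 1.1 kcal/mol.

For the 244 pairs counted in this class, which 171 reactions make up, 2.1 kcal/mol is the median size of a barrier's move and 0.4 kcal/mol that of a gap's; eight of ten gaps move by 0.8 kcal/mol or less; of the 162 pairs whose gap is called at B3LYP-D3(BJ)/def2-SVP, the order is kept at ωB97M-V/def2-TZVP by 134, turned round by none and too close to call for 28; this pair is among those counted.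

For a further pair of this class, the gap at B3LYP-D3(BJ)/def2-SVP carries over to ωB97M-V/def2-TZVP as it is, within 0.8 kcal/mol in eight cases of ten; the barriers themselves move at least twice as far: 2.1 kcal/mol in the median against 0.4 kcal/mol; what is counted is how the change of level carries through a pair, not the error of either level.

Here the gap moves by 1.1 kcal/mol and so lies beyond the 0.8 kcal/mol that eight of ten keep; the 3-fluorophenyl member has the lower barrier at B3LYP-D3(BJ)/def2-SVP and at ωB97M-V/def2-TZVP alike: the order holds.

How often such an estimate holds was counted on some computed cases of the class; for further cases it may hold less often.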